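On seeing the structures, the forecaster thought of a shift of the hydroperoxy group from one carbon to another across the intervening nitrogen. The drawn structures say this much. In the reactant `C[C:1](C)=[N:5][C@H:8](N)[O:4]O` the oxygen O4 is bonded to C8, which also bears the amino group, and C1 carries two methyl groups and a double bond to N5. In the product `C[C:1](C)(/[N:5]=[CH:8]\N)[O:4]O` O4 is bonded to C1. C1-O4 forms and C8-O4 breaks. C1-N5 drops to a single bond, and C8-N5 rises to a double bond. The reacting atoms C1, N5, C8 and O4 make up a ring of four atoms at the transition state.

The forecaster reasoned that a ring of this size should make the shift costly, since the migrating oxygen would have to bridge two carbons held apart by the nitrogen. It expected the substituents to soften this. The amino group on C8 was thought to feed electron density into the carbon that the oxygen leaves, so that C8-O4 could stretch with charge separation. The forecaster held that the two methyl groups would make C1 a reasonable acceptor. It also expected the product to profit from delocalisation of the amino lone pair into the new double bond, and it reasoned that this should keep the barrier under that of a plain hydrocarbon shift. For the geometry, the forecaster pictured O4 roughly equidistant from the two carbons, and it expected C8-O4 to be somewhat the shorter of the two contacts. The forecaster judged that both bonds would be partly changed, and it guessed a central transition state.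

Now the calculation, geometry first. The saddle point shows lengths of 2.18 Å for C1-O4 and 2.27 Å for C8-O4 at the transition state. For the electronic description, by bond order is meant the Wiberg bond order in the IAO basis, by charge the IAO charge, at B3LYP-D3(BJ)/def2-SVP on the data set's geometries. The calculation gives C1-O4 with a bond order of 0.30 at the transition state and C8-O4 with a bond order of 0.25. The two bonds to nitrogen appear as C1-N5 with a bond order of 1.48 and C8-N5 with a bond order of 1.35. On how far each of the bonds to oxygen has come: C1-O4 has made 33% of its change in bond order, and C8-O4 has made 73% of its change in bond order. For the pair, the two forming and breaking bonds have made 53% of their change in bond order on average. The charges that the calculation gives are -0.44 e on O4, 0.28 e on C1 and 0.21 e on C8.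

The question of height needs a convention: the level is B3LYP-D3/TZVP in the gas phase and the energies are given in electronic energy, unless something else is named; a barrier is counted from the reactant as the data set optimised it on its own. The energies are the RGD1 data set's own, at B3LYP-D3/TZVP; the set assigned the saddle point to this reaction with a trained classifier and reports no path followed from it at a DFT level; bond orders and charges are ours, at B3LYP-D3(BJ)/def2-SVP on the data set's geometries. For the forward direction the calculation gives a barrier of 43.6 kcal/mol in electronic energy at B3LYP-D3/TZVP in the gas phase (above the reactant as the data set optimised it on its own). Between the two sides it gives a reaction energy of -3.5 kcal/mol in electronic energy at B3LYP-D3/TZVP in the gas phase (between the molecules of the two sides, each as the data set optimised it on its own). For the way back it gives a 47.1 kcal/mol reverse barrier in electronic energy at B3LYP-D3/TZVP in the gas phase (above the product as the data set optimised it on its own).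

The verdicts can be taken item by item. On the height: the blind forecast of 33.0 kcal/mol for the barrier in electronic energy at B3LYP-D3/TZVP in the gas phase (above the reactant as the data set optimised it on its own) came out 10.6 kcal/mol too low. On the forming bond: the blind forecast of 2.10 Å for C1-O4 at the transition state came out 0.08 Å too short, which counts as a hit. On the breaking bond: the forecast of 1.90 Å for C8-O4 came out 0.37 Å too short. On the look of the saddle point: the blind forecast that the transition state would be central holds: the transition state is central.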